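In `C/[CH:4]=[C:6](/C)[NH:1][C:7](N)=O>>[H]/[N:1]=[C:6](/C)[CH:4](C)[C:7](N)=O` one bond has to be made and one broken: C7-C4 forms and N1-C7 breaks. A carbon-carbon bond forms, a carbon-nitrogen bond breaks, a carbon-nitrogen single bond becomes a double bond and a carbon-carbon double bond becomes a single bond: this step and the other members of its class, steps that start from one molecule, taken from two public data sets and computed anew, share this pattern of bonds. Of a structure only the changing bonds, and which of them have an atom in common, decide on membership; 10 non-hydrogen atoms is the largest member's size.

The reactant is a urea with a butenyl group on one of its two nitrogens. That nitrogen, N1, bears one hydrogen and is bonded to the alkene carbon C6 and to the carbonyl carbon C7. C7 bears the carbonyl oxygen and an amino group. The alkene joins C6, which also bears a methyl group, to C4, which bears a methyl group and one hydrogen. The four reacting atoms lie in an open chain, C7, N1, C6, C4, and the two ends of this chain, C7 and C4, are the atoms that have to bond. N1-C6 rises to a double bond and C6-C4 drops to a single bond. At the saddle point the reacting atoms form a ring of four atoms. The product holds an imine and a primary amide: N1 now bears its hydrogen and a double bond to C6, C4 bears C7 as well as its methyl group and hydrogen, and C7 is the carbon of the amide group.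

The two barriers are taken from the minimum at the reactant end of the path; one level serves throughout, B3LYP-D3(BJ)/def2-SVP, for geometries and harmonic frequencies too; free energies are for an ideal gas at 1 atm, 298.15 K; in this class one molecule passes through the saddle point. Zero-point energy, thermal enthalpy and entropy all change on the way up; the first two changes, and minus the temperature times the third, make the electronic barrier a free energy of activation. In electronic energy the barrier is 80.6 kcal/mol, in free energy 79.4 kcal/mol: this step's correction comes to -1.2 kcal/mol. In the 194 steps counted for this class the median correction is -1.7 kcal/mol, four in five from -3.4 kcal/mol to -0.6 kcal/mol; this step's correction lies inside that range. To estimate a further step of this class, take 1.7 kcal/mol off its electronic barrier and expect to be within 1.7 kcal/mol, as for at least four in five counted steps. On this step the rule predicts 78.9 kcal/mol, the calculation finds 79.4 kcal/mol, 0.5 kcal/mol away, inside the margin.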